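Let us put two molecules on the board: the furan `CO[c:1]1o[cH:3][cH:6][cH:7]1` and the imine `C/[N:5]=[CH:4]/c1ccncc1`. All four paths start from these same two structures, and on each path two new bonds form. The furan offers the two ring carbons beside its oxygen: C1, which bears the methoxy group, and C3, which bears a hydrogen. The imine offers C4, which bears the pyridine ring, and N5, which bears the methyl group. That allows two pairings. We draw one of them in full: `CO[c:1]1o[cH:3][cH:6][cH:7]1.C/[N:5]=[CH:4]/c1ccncc1>>CO[C@:1]12O[C@H:3]([CH:6]=[CH:7]1)[N:5](C)[C@H:4]2c1ccncc1`. In the ortho pairing C1-C4 and C3-N5 form; in the meta pairing C3-C4 and C1-N5 form. Whichever pairing we take, the drawn structures tell us the rest of the bookkeeping: C7-C6 rises to a double bond, while C1-C7, C6-C3 and C4-N5 each drop to a single bond.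

Each pairing then goes by two names, exo and endo. The exo ortho path ends in `CO[C@@]12C=C[C@@H](O1)N(C)[C@H]2c1ccncc1`, the exo meta path in `CO[C@]12C=C[C@H](O1)[C@H](c1ccncc1)N2C`, the endo ortho path in `CO[C@@]12C=C[C@@H](O1)N(C)[C@@H]2c1ccncc1` and the endo meta path in `CO[C@@]12C=C[C@@H](O1)[C@H](c1ccncc1)N2C`.

That leaves us four saddle points to look at, and several open questions. How long are the forming bonds at each one? How far has each bond come? How high does each barrier stand above the common zero, and what goes along with that height?

To say how far a bond has come we need a yardstick, and the bond orders are of Wiberg's kind, in the IAO basis, at B3LYP-D3(BJ)/def2-SVP. We begin with the exo ortho path, whose optimised saddle point has C1-C4 at 2.36 Å and C3-N5 at 1.74 Å at the transition state of the exo ortho path, and on average the two forming bonds stand at 49% of their change in bond order. Next we take the exo meta path, where the structure has C3-C4 at 2.12 Å and C1-N5 at 1.92 Å at the transition state of the exo meta path, and on average the two forming bonds stand at 49% of their change in bond order. Turning to the endo ortho path, we read C1-C4 at 2.26 Å and C3-N5 at 1.85 Å at the transition state of the endo ortho path, and on average the two forming bonds stand at 48% of their change in bond order. The endo meta path has C3-C4 at 1.94 Å and C1-N5 at 2.10 Å at the transition state of the endo meta path, and on average the two forming bonds stand at 49% of their change in bond order. At every saddle point the reacting atoms form a ring of six atoms, and the transition state is central in all four paths.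

Now for the heights of these four saddle points. Energies are given in electronic energy at ωB97M-V/def2-TZVP//B3LYP-D3(BJ)/def2-SVP in the gas phase and a barrier is counted from the separated molecules, unless something else is named. We line up the four paths in rising order of the barrier in electronic energy above the separated molecules at ωB97M-V/def2-TZVP//B3LYP-D3(BJ)/def2-SVP in the gas phase: the exo meta path, 20.4 kcal/mol; the endo meta path, 24.4 kcal/mol; the exo ortho path, 25.7 kcal/mol; the endo ortho path, 28.0 kcal/mol. The spread across the series is a range of 7.6 kcal/mol between the lowest and the highest value of the barrier in electronic energy above the separated molecules at ωB97M-V/def2-TZVP//B3LYP-D3(BJ)/def2-SVP in the gas phase in the series. For the two exo paths, the barrier in electronic energy above the separated molecules at ωB97M-V/def2-TZVP//B3LYP-D3(BJ)/def2-SVP in the gas phase of the exo ortho path lies 5.3 kcal/mol above that of the exo meta path. For the two meta paths, the barrier in electronic energy above the separated molecules at ωB97M-V/def2-TZVP//B3LYP-D3(BJ)/def2-SVP in the gas phase of the endo meta path lies 4.0 kcal/mol above that of the exo meta path. In the calculation, the exo meta path is favoured over the endo meta path, of the paths computed.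

What sets these transition states apart? How evenly do the two new bonds advance at each one? In rising order of the synchronicity at the transition state: the exo ortho path, 0.64; the endo ortho path, 0.79, and the endo meta path, 0.82, about the same; the exo meta path, 0.97. And which of the two new bonds has come further on the ortho paths? At the transition state of the exo ortho path, C3-N5 is further along than C1-C4. For the other ortho path, C3-N5 is further along than C1-C4 at the transition state of the endo ortho path.

Now we turn to the products, and the calculation places them in rising order of the reaction energy in electronic energy between the separate, relaxed molecules of the two sides at ωB97M-V/def2-TZVP//B3LYP-D3(BJ)/def2-SVP in the gas phase: the exo meta path, -9.4 kcal/mol; the endo meta path, -6.7 kcal/mol, and the endo ortho path, -6.7 kcal/mol, about the same; the exo ortho path, -5.1 kcal/mol.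

Does the reaction energy go along with the barrier here?

Among the four paths, in four of the five pairs that differ in both, the lower barrier in electronic energy above the separated molecules at ωB97M-V/def2-TZVP//B3LYP-D3(BJ)/def2-SVP in the gas phase goes with the lower reaction energy between the separate, relaxed molecules of the two sides, in the other one with the higher; in one further pair the barrier differs though the reaction energy does not.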